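`CC(=O)[C:1](C)=[CH2:5].O=[C:6]=[O:2]`

What sits on the reacting atoms, as you see them drawn? On the alkene carbon C1 you find a methyl group and an acetyl group, C5 is a methylene end with two hydrogens, and C6 is the central carbon of carbon dioxide, with O2 as one of its two oxygens: `CC(=O)[C:1](C)=[CH2:5].O=[C:6]=[O:2]>>CC(=O)[C:1]1(C)[O:2][C:6](=O)[CH2:5]1`. This step is classed by the bonds that change in it: a carbon-carbon bond forms, a carbon-oxygen bond forms, a carbon-carbon double bond becomes a single bond and a carbon-oxygen double bond becomes a single bond; the other members are steps that start from two molecules, taken from a public data set and computed anew, that share this pattern. In the steps of one class the same bonds change and the same ones share an atom; the members have at most 10 non-hydrogen atoms. Now take the two molecules one by one. The alkene here is an enone: the acetyl carbonyl stands directly on C1, one of the two carbons of the C1-C5 double bond. And carbon dioxide? Of its two carbon-oxygen double bonds, one takes part, C6-O2. Which bonds change, then? C5-C6 forms, joining the methylene end to the carbon of carbon dioxide. C1-O2 forms, joining the substituted alkene carbon to the oxygen. C1-C5 drops to a single bond, and C6-O2 drops to a single bond. What do the reacting atoms make at the saddle point? They form a ring of four atoms. The product is a lactone with a four-membered ring: C1 now bears O2 and C5 beside its methyl and acetyl groups, and C6 bears a carbonyl oxygen, with O2 and C5 as its other neighbours. Counted from the separated molecules: electronic energies, gas phase, geometries from B3LYP-D3(BJ)/def2-SVP throughout. Between M06-2X/def2-TZVP and ωB97M-V/def2-TZVP this step's barrier moves by -2.8 kcal/mol: from 53.9 kcal/mol to 51.1 kcal/mol. Of its class 193 steps are computed alike: for them that move has a median of -1.5 kcal/mol, and eight of ten lie between -2.3 kcal/mol and -0.9 kcal/mol: this step lies under the lower end of that span. For a next step of this class computed alike, add the class's median to its barrier at M06-2X/def2-TZVP and allow 0.8 kcal/mol either way for the barrier at ωB97M-V/def2-TZVP: it held in eight of ten or more of these steps. This step's own barriers, 53.9 kcal/mol at M06-2X/def2-TZVP and 51.1 kcal/mol at ωB97M-V/def2-TZVP, differ by 2.8 kcal/mol; adding the median gives 52.4 kcal/mol and leaves 1.3 kcal/mol: outside the allowance. This step is one of the 193 steps counted.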